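`CC[N:5]([NH2:4])[NH:6][CH:2](C)[CH3:1]`

Student: How high is the barrier for this fragmentation, and what does each level of theory say about it?

Tutor: Begin with the ring in which the bonds change. At the saddle point the reacting atoms form a ring of six: C1, C2, N6, N5, N4 and H4. Now read the reactant, `CC[N:5]([NH2:4])[NH:6][CH:2](C)[CH3:1]`. N5 carries an ethyl group, the amino nitrogen N4 and the nitrogen N6. N6 is bonded to C2, and C2 holds the methyl carbon C1. H4 sits on N4.

Follow the ring round. H4 leaves its nitrogen, so N4-H4 breaks, and C1-H4 forms. The methyl carbon is released from its neighbour, so C2-C1 breaks. The link between the two inner nitrogens, N5-N6, breaks as well. What remains on either side closes up: N5-N4 rises to a double bond, and C2-N6 rises to a double bond. Three molecules come out: `[H]/N=C/C`, `[H]/N=N\CC` and `C`.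

The saddle point and the minima on both sides of it were optimised at B3LYP-D3(BJ)/def2-SVP, and every other level is a single point on those structures. Two questions are open. How high is the barrier at the level of the geometries? What do the other two levels make of the same structures?

A word on convention comes ahead of any energy: energies are given in electronic energy at B3LYP-D3(BJ)/def2-SVP in the gas phase, unless something else is named, and a barrier is counted from the minimum at the reactant end of the path.

As for the climb to the saddle point, keeping the structures of the saddle point and of the minima on both sides as B3LYP-D3(BJ)/def2-SVP gave them, the barrier in electronic energy above the minimum at the reactant end of the path in the gas phase is 75.5 kcal/mol at B3LYP-D3(BJ)/def2-SVP, 77.3 kcal/mol at B3LYP/def2-SVP and 86.2 kcal/mol at ωB97M-V/def2-TZVP.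

The energy of the step itself comes next. At the geometries' own level the products lie at a reaction energy of 13.4 kcal/mol in electronic energy between the minima at the two ends of the path at B3LYP-D3(BJ)/def2-SVP in the gas phase. With the dispersion term left off, the calculation finds a reaction energy of 9.1 kcal/mol in electronic energy between the minima at the two ends of the path at B3LYP/def2-SVP//B3LYP-D3(BJ)/def2-SVP in the gas phase. The third level yields a reaction energy of 11.9 kcal/mol in electronic energy between the minima at the two ends of the path at ωB97M-V/def2-TZVP//B3LYP-D3(BJ)/def2-SVP in the gas phase.

Now the shifts of the barrier against the geometries' own level, in the same order. For one, in electronic energy in the gas phase, the change from B3LYP-D3(BJ)/def2-SVP to B3LYP/def2-SVP//B3LYP-D3(BJ)/def2-SVP raises the barrier, counted from the minimum at the reactant end of the path, by 1.8 kcal/mol. For the other, in electronic energy in the gas phase, the change from B3LYP-D3(BJ)/def2-SVP to ωB97M-V/def2-TZVP//B3LYP-D3(BJ)/def2-SVP raises the barrier, counted from the minimum at the reactant end of the path, by 10.6 kcal/mol.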